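Student: If I put a second methyl group on the central carbon of this peroxy acid, what happens to the fragmentation?

Tutor: Begin with the single change. The methyl member is `C[C:9](C)([C:6](=O)O)[C:5](=O)[O:2]O` and the hydrogen member is `C[CH:9]([C:6](=O)O)[C:5](=O)[O:2]O`. The two differ only in the group on C9, a methyl group in one and a hydrogen in the other. C9 is itself a reacting atom. It carries the carboxyl carbon C6 and the peroxy carbonyl carbon C5, and C5 holds the oxygen O2.

Now read the reaction, written for the methyl member as `C[C:9](C)([C:6](=O)O)[C:5](=O)[O:2]O>>C[C:9](C)=[C:5]=O.O=[C:6](O)[O:2]O`. C6-O2 forms. C9-C6 breaks and C5-O2 breaks. The four atoms C9, C6, O2 and C5 make up the ring of four atoms at the transition state. The fragments are a ketene, `CC(C)=C=O` or `CC=C=O`, and `O=C(O)OO`.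

What is open? How high is each barrier? How far has the bond that C9 gives up come at each saddle point? What charge sits on C9 there? Where does the step end?

A word on conventions: what follows is electronic energy at ωB97M-V/def2-TZVP on geometries from B3LYP-D3(BJ)/def2-SVP in the gas phase wherever nothing else is named, with each barrier counted from the minimum at the reactant end of the path. On the barriers the calculation finds that from the hydrogen member to the methyl member the barrier in electronic energy above the minimum at the reactant end of the path at ωB97M-V/def2-TZVP//B3LYP-D3(BJ)/def2-SVP in the gas phase goes down by 1.9 kcal/mol, from 65.3 kcal/mol to 63.4 kcal/mol.

Before we look at the bonds, note that the bond orders are of Wiberg's kind, in the IAO basis and the charges are IAO charges, at B3LYP-D3(BJ)/def2-SVP. The changed group stands on C9. The bond to ask about next is C9-C6, set against each of the other two in turn. In the computed structure, at the transition state of the methyl member, C9-C6 is less advanced than C6-O2, and at the transition state of the methyl member, C5-O2 is further along than C9-C6. Turning to the hydrogen member, at the transition state of the hydrogen member, C6-O2 is further along than C9-C6, and C5-O2 is further along than C9-C6 at the transition state of the hydrogen member. Along the path, the transition state is late in both members.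

Set side by side, the two members are about the same in the share of its change in bond order that C6-O2 has made, the share of its change in bond order that C9-C6 has made, the share of its change in bond order that C5-O2 has made, the charge on C6, the charge on C5 and the charge on O2, all at the transition state. That leaves C9 itself, where the charge on C9 at the transition state of the hydrogen member, -0.24 e, is more negative than that at the transition state of the methyl member, -0.08 e.

Where does the step end? At the product side, the reaction energy in electronic energy between the minima at the two ends of the path at ωB97M-V/def2-TZVP//B3LYP-D3(BJ)/def2-SVP in the gas phase for the hydrogen member, 31.9 kcal/mol, and that for the methyl member, 31.7 kcal/mol, are about the same.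

You may also look at the barriers at the level of the geometries. The methyl member has a barrier of 64.9 kcal/mol in electronic energy above the minimum at the reactant end of the path at B3LYP-D3(BJ)/def2-SVP in the gas phase for the methyl member. The hydrogen member has a barrier of 66.4 kcal/mol in electronic energy above the minimum at the reactant end of the path at B3LYP-D3(BJ)/def2-SVP in the gas phase for the hydrogen member.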